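What sits on the reacting atoms, before anything is computed? The drawing has to answer that: `CCC(=O)[N-:6][N+:7](C)=[CH2:1].CO[CH:3]=[CH2:8]>>CCC(=O)[N:6]1[N:7](C)[CH2:1][C@@H:3](OC)[CH2:8]1`. In `[CH2:1]=[N+:7](C)[N-:6]C(=O)CC` an acyl group sits on the negatively charged N6, next to N7, which bears the positive charge, a methyl group and a double bond to the methylene end C1. In `[CH2:8]=[CH:3]OC` a methoxy group sits on C3, and C8 is a methylene end. The new bonds C1-C3 and N6-C8 form, and C1-N7 and C3-C8 each drop to a single bond. The product is drawn with a five-membered ring. The step drawn here, read from left to right, is a 1,3-dipolar cycloaddition of an azomethine imine to an alkene.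

What should the barrier look like from these structures alone? The forecaster reasoned that the acyl group would stabilise the dipole. It reasoned that such a dipole should face a real barrier. And what of the energy of the whole step? The forecaster expected two pi bonds to give way to two sigma bonds with energy released. It thought that the dipole would give up its delocalisation and that the amide nitrogen would turn pyramidal, so the release should stay somewhat short of that of unstabilised partners.

Those expectations need numbers, and a number needs a convention. What follows is electronic energy at ωB97M-V/def2-TZVP on geometries from B3LYP-D3(BJ)/def2-SVP in the gas phase, with each barrier counted from the separated molecules, wherever nothing else is named. The endo saddle point carries a 15.8 kcal/mol barrier at ωB97M-V/def2-TZVP//B3LYP-D3(BJ)/def2-SVP in the gas phase, in electronic energy, above the separated molecules. The blind forecast of 15.0 kcal/mol for the barrier in electronic energy above the separated molecules at ωB97M-V/def2-TZVP//B3LYP-D3(BJ)/def2-SVP in the gas phase turned out 0.8 kcal/mol too low, which counts as a hit.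

Is that figure the whole story? The same saddle point can be quoted in other kinds of energy. Zero-point energy is the vibrational energy that a molecule keeps even at absolute zero. Counting it, the step carries a 16.9 kcal/mol barrier at ωB97M-V/def2-TZVP//B3LYP-D3(BJ)/def2-SVP in the gas phase, in electronic energy with zero-point energy, above the separated molecules. Next in line stands a 16.3 kcal/mol barrier at ωB97M-V/def2-TZVP//B3LYP-D3(BJ)/def2-SVP in the gas phase, in enthalpy, above the separated molecules. What does free energy say? The harmonic treatment brings a 30.1 kcal/mol barrier at ωB97M-V/def2-TZVP//B3LYP-D3(BJ)/def2-SVP in the gas phase, in free energy (harmonic, 1 atm), above the separated molecules. How much hangs on the low modes? Their separate treatment brings a 30.4 kcal/mol barrier at ωB97M-V/def2-TZVP//B3LYP-D3(BJ)/def2-SVP in the gas phase, in free energy (low modes after Grimme, 1 atm), above the separated molecules. And the standard state? A change of it brings a 28.3 kcal/mol barrier at ωB97M-V/def2-TZVP//B3LYP-D3(BJ)/def2-SVP in the gas phase, in free energy (harmonic, 1 M), above the separated molecules, and beside it a 28.5 kcal/mol barrier at ωB97M-V/def2-TZVP//B3LYP-D3(BJ)/def2-SVP in the gas phase, in free energy (low modes after Grimme, 1 M), above the separated molecules.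

Does the electronic barrier depend on the method that scores the geometries? Across the methods at hand, the barrier in electronic energy above the separated molecules in the gas phase, always with the saddle point and the minima on both sides as optimised at B3LYP-D3(BJ)/def2-SVP, comes to 11.2 kcal/mol at B3LYP-D3(BJ)/def2-SVP, 19.1 kcal/mol at B3LYP/6-31G(d), 16.8 kcal/mol at M06-2X/def2-TZVP, 15.4 kcal/mol at ωB97X-D/6-311+G(d,p) and 15.8 kcal/mol at ωB97M-V/def2-TZVP. How far does each stand from the level that made the geometries? From B3LYP-D3(BJ)/def2-SVP to B3LYP/6-31G(d)//B3LYP-D3(BJ)/def2-SVP the barrier, counted from the separated molecules, rises by 7.9 kcal/mol; both barriers are in electronic energy in the gas phase. Next, from B3LYP-D3(BJ)/def2-SVP to M06-2X/def2-TZVP//B3LYP-D3(BJ)/def2-SVP the barrier, counted from the separated molecules, rises by 5.6 kcal/mol; both barriers are in electronic energy in the gas phase. Finally, from B3LYP-D3(BJ)/def2-SVP to ωB97X-D/6-311+G(d,p)//B3LYP-D3(BJ)/def2-SVP the barrier, counted from the separated molecules, rises by 4.2 kcal/mol; both barriers are in electronic energy in the gas phase.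

Where does the step lead? The optimising level returns a reaction energy of -34.8 kcal/mol at B3LYP-D3(BJ)/def2-SVP in the gas phase, in electronic energy, between the minima at the two ends of the path. The path ends with a reaction energy of -38.8 kcal/mol at ωB97M-V/def2-TZVP//B3LYP-D3(BJ)/def2-SVP in the gas phase, in electronic energy, between the minima at the two ends of the path. The two sides also show a reaction energy of -46.0 kcal/mol at ωB97M-V/def2-TZVP//B3LYP-D3(BJ)/def2-SVP in the gas phase, in electronic energy, between the separate, relaxed molecules of the two sides. The blind forecast of -36.0 kcal/mol for the reaction energy in electronic energy between the separate, relaxed molecules of the two sides at ωB97M-V/def2-TZVP//B3LYP-D3(BJ)/def2-SVP in the gas phase turned out 10.0 kcal/mol too high.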